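Take this step as drawn, `CC(=O)c1cc[c:5]([O:4]/[C:3](C)=[N:7]/C)cc1>>CC(=O)c1cc[c:5]([N:7](C)[C:3](C)=[O:4])cc1`, and begin with what sits on the atoms that react. What does C5 carry? It is a carbon of a benzene ring, and in the reactant its substituent is O4. The two ring carbons next to C5 carry hydrogen only, and an acetyl group stands on the ring carbon opposite C5. None of the atoms of that acetyl group bears a label. What about C3? It bears a methyl group, and it is joined to O4 by a single bond and to N7 by a double bond. And N7? Its other substituent is a methyl group.

As drawn, from left to right, this step is a Chapman rearrangement.

Now let us name the two molecules. The reactant is an aryl imidate: from the ring, you walk through O4 to C3 and on to N7. The product is a tertiary amide, in which N7 is bonded to three carbons: C5, C3 and the carbon of its methyl group. The benzene ring has six carbons on both sides of the arrow, and it keeps its acetyl group.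

Which bonds change? C5-N7 forms. C5-O4 breaks. O4-C3 rises to a double bond, and C3-N7 drops to a single bond. So one bond forms, one bond breaks, and two bonds change their order. What has moved, then? The aryl ring has passed from O4 to N7, while C3 keeps O4, N7 and its methyl group as neighbours. What becomes of O4? In the product it is bonded to C3 alone, as the carbonyl oxygen of the amide. And N7 goes from two bonded neighbours in the reactant to three in the product.

How far a bond has come means the share that it has made of its change in Wiberg bond order between the path's two ends; energies are electronic, at B3LYP-D3(BJ)/def2-SVP, in the gas phase, counted from the minimum at the reactant end of the path. 37.1 kcal/mol is the barrier, -19.0 kcal/mol the reaction energy. The saddle point has C5-N7 at 1.78 Å (bond order 0.55) and C5-O4 at 1.64 Å (bond order 0.63). 44%: so far, on the mean, the two forming and breaking bonds have come at the saddle point; over 111 steps of the class, computed alike, the median is 46%, and the middle eight tenths run from 45% to 47%: this step lies at the lower edge of that span, within a point of its end. Up to a reaction energy of -18.7 kcal/mol, their median, these steps make up the more downhill half, with saddle points at a median of 46%; the other half at 46%: within a point of each other: in this class the two halves do not part; this step is of the more downhill half. Its class beside two others computed alike, in the order of their median reaction energies; each gives that median and the median of how far the bonds have come at the saddle points: 168 steps of the kind a 1,3-dipolar cycloaddition of a nitrile ylide to an alkene: -61.8 kcal/mol, 23%; this step's own class, 111 steps: -18.7 kcal/mol, 46%; 70 steps of the kind a 1,5-electrocyclisation of a vinyldiazo compound to a 3H-pyrazole: -2.4 kcal/mol, 41%. Eight of ten or more of the steps of this step's class keep within one point of its median; allow for as much on a next step of the class. At the more reliable ωB97M-V/def2-TZVP the median reaction energy for the 1,3-dipolar cycloaddition of a nitrile ylide to an alkene would be about -70 kcal/mol in place of -61.8 kcal/mol. At ωB97M-V/def2-TZVP the median reaction energy for the 1,5-electrocyclisation of a vinyldiazo compound to a 3H-pyrazole would be about -9 kcal/mol in place of -2.4 kcal/mol.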